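Start with the groups in `C[N+:9](=[CH2:6])[CH2-:2].C[C:1](C)=[CH:8]C1CC1>>C[N:9]1[CH2:6][C:1](C)(C)[C@@H:8](C2CC2)[CH2:2]1`: N9 carries a methyl group and is bonded to two methylene ends, C6 and C2, with a formal plus charge on N9 and a formal minus charge on C2. On the alkene, C1 carries two methyl groups, and C8 carries one hydrogen and the cyclopropyl group. The three-membered ring is intact on the product side, and the methyl group on N9 stays on N9.

The step drawn here, read from left to right, is a 1,3-dipolar cycloaddition of an azomethine ylide to an alkene.

Two bonds form, C6-C1 and C2-C8. Closing them gives a five-membered ring of N9, C6, C1, C8 and C2, in which C1 is a quaternary carbon holding both methyl groups. C6-N9 drops to a single bond, and so does C1-C8. The saddle point in question is endo, with the cyclopropyl group as the reference group, and its reacting atoms form a ring of five atoms.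

How high is that saddle point above the two separated molecules? What becomes of the height when the kind of energy changes, one term at a time? Does the treatment of soft vibrations move it, and does the standard state?

Convention for these notes: what follows is electronic energy at ωB97M-V/def2-TZVP on geometries from B3LYP-D3(BJ)/def2-SVP in the gas phase, with each barrier counted from the separated molecules, wherever nothing else is named.

The bare starting point is a barrier of 4.1 kcal/mol in electronic energy above the separated molecules at ωB97M-V/def2-TZVP//B3LYP-D3(BJ)/def2-SVP in the gas phase. Next on the ladder comes a barrier of 5.9 kcal/mol in electronic energy with zero-point energy above the separated molecules at ωB97M-V/def2-TZVP//B3LYP-D3(BJ)/def2-SVP in the gas phase. The rung after that is a barrier of 5.1 kcal/mol in enthalpy above the separated molecules at ωB97M-V/def2-TZVP//B3LYP-D3(BJ)/def2-SVP in the gas phase. Then the step has a barrier of 19.1 kcal/mol in free energy (harmonic, 1 atm) above the separated molecules at ωB97M-V/def2-TZVP//B3LYP-D3(BJ)/def2-SVP in the gas phase.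

Now the soft vibrations. Low modes after Grimme means that each vibration's entropy is placed between that of a harmonic oscillator and that of a free rotor, the softer the vibration the closer to the rotor, while zero-point energy and enthalpy stay harmonic. This treatment brings the saddle point to a barrier of 19.5 kcal/mol in free energy (low modes after Grimme, 1 atm) above the separated molecules at ωB97M-V/def2-TZVP//B3LYP-D3(BJ)/def2-SVP in the gas phase.

The standard state is the remaining term. The harmonic treatment then has a barrier of 17.2 kcal/mol in free energy (harmonic, 1 M) above the separated molecules at ωB97M-V/def2-TZVP//B3LYP-D3(BJ)/def2-SVP in the gas phase. The Grimme treatment has a barrier of 17.6 kcal/mol in free energy (low modes after Grimme, 1 M) above the separated molecules at ωB97M-V/def2-TZVP//B3LYP-D3(BJ)/def2-SVP in the gas phase.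

That leaves where the step leads, to the ring with N9, C1 and C8 in it. The path closes with a -61.0 kcal/mol reaction energy in electronic energy between the minima at the two ends of the path at ωB97M-V/def2-TZVP//B3LYP-D3(BJ)/def2-SVP in the gas phase. The calculation also has a -54.0 kcal/mol reaction energy in electronic energy between the minima at the two ends of the path at B3LYP-D3(BJ)/def2-SVP in the gas phase.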